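Student: How do I judge how high the barrier is, and where the transition state sits, when two groups on neighbouring carbons simply swap places?

Here is the problem as it is set. The step is `C[O:2][CH:6](C)[CH:9](N)[NH:4]O>>C[O:2][CH:9](N)[CH:6](C)[NH:4]O`. A word on conventions: the level is B3LYP-D3/TZVP in the gas phase and the energies are given in electronic energy, unless something else is named; a barrier is counted from the reactant as the data set optimised it on its own. Bond orders and charges are ours, at B3LYP-D3(BJ)/def2-SVP on the geometries of the RGD1 data set; the energies are that set's own, at B3LYP-D3/TZVP; the set assigned the saddle point to this reaction with a trained classifier, and it reports no path followed from it at a DFT level. The data set lists this step in the opposite direction: the side told here as the reactant is the one that it lists as the product, and the barrier told here is counted from the data set's own energies of the saddle point and of that side. Wanted are the barrier of this step and the position of its transition state between the two sides.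

Let us begin with the drawn structures. In the reactant `C[O:2][CH:6](C)[CH:9](N)[NH:4]O` the methoxy oxygen O2 is bonded to C6, which also bears a methyl group. The neighbouring carbon C9 bears an amino group and the hydroxylamino nitrogen N4. In the product `C[O:2][CH:9](N)[CH:6](C)[NH:4]O` the two groups have changed carbons. So C9-N4 breaks and C6-O2 breaks, while C9-O2 forms and C6-N4 forms. The reacting atoms O2, C6, C9 and N4 make up a ring of four atoms at the transition state. No bond to hydrogen is among the four that change.

What would one say of the cost with the structures alone in hand? The forecaster reasoned that a mutual migration of this kind should be costly, since neither group could leave as a discrete anion in the gas phase. It reasoned, mistakenly, that the framework could not carry a cation either; in fact the amino group would stabilise one at C9 as an iminium ion. The forecaster thought that the lone pair of the amino group would help C9 as its bond to N4 stretches, and that the methyl group would give C6 only weak support. The four-membered arrangement was expected to weigh heaviest in the barrier. The forecaster expected both breaking bonds to be stretched but interacting, with the bond to nitrogen expected to be the longer of the two.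

Now to what the calculation gives for the climb, which is a 77.2 kcal/mol barrier in electronic energy at B3LYP-D3/TZVP in the gas phase (above the reactant as the data set optimised it on its own). On the barrier: the blind forecast of 55.0 kcal/mol for the barrier in electronic energy at B3LYP-D3/TZVP in the gas phase (above the reactant as the data set optimised it on its own) was 22.2 kcal/mol too low. For the balance between the two sides the calculation gives a reaction energy in electronic energy at B3LYP-D3/TZVP in the gas phase (between the molecules of the two sides, each as the data set optimised it on its own) that comes to -2.1 kcal/mol. The way back then has a 79.3 kcal/mol reverse barrier in electronic energy at B3LYP-D3/TZVP in the gas phase (above the product as the data set optimised it on its own).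

Next question: what does the four-membered ring look like at the saddle point? The calculation places C9-N4 at 2.26 Å and C6-O2 at 2.04 Å and C9-O2 at 2.33 Å and C6-N4 at 2.04 Å at the transition state. On the breaking bond to nitrogen: the forecast of 2.15 Å for C9-N4 was 0.11 Å too short, which counts as a hit. On the breaking bond to oxygen: the forecast of 2.05 Å for C6-O2 was 0.01 Å too long, which counts as a hit.

Lengths alone do not tell how far a bond has changed, and bond orders serve for that. To be clear on what they mean: the bond orders are of Wiberg's kind, in the IAO basis and the charges are IAO charges, at B3LYP-D3(BJ)/def2-SVP on the data set's geometries. For the two breaking bonds, C9-N4 has made 76% of its change in bond order at the transition state, and C6-O2 has made 70% of its change in bond order. For the two forming bonds, C9-O2 has made 13% of its change in bond order, and C6-N4 has made 36% of its change in bond order. Set side by side at C9, C9-N4 is further along than C9-O2 at the transition state. At C6 the same question finds that at the transition state, C6-N4 is less advanced than C6-O2. The charges on the two migrating atoms show a charge of -0.62 e on O2 at the transition state and a charge of -0.37 e on N4.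

The last question is where the saddle point stands between the two sides. Over the whole ring, on average the four forming and breaking bonds stand at 49% of their change in bond order. By that measure, the transition state is central.

Answer: a barrier of 77.2 kcal/mol in electronic energy at B3LYP-D3/TZVP in the gas phase (above the reactant as the data set optimised it on its own); a central transition state.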